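`C[C:5]#[N+:3][O-:6].c1coc([CH:4]=[S:8])n1>>C[C:5]1=[N:3][O:6][C@@H:4](c2ncco2)[S:8]1`

`C[C:5]#[N+:3][O-:6].[CH2:4]=[S:8]>>C[C:5]1=[N:3][O:6][CH2:4][S:8]1`

Taken from left to right as drawn, the one reaction is a 1,3-dipolar cycloaddition of a nitrile oxide to a thiocarbonyl group and so is the other.

The oxazol-2-yl member and the hydrogen member have the same nitrile oxide on the left-hand side: C5 carries a methyl group and is triple-bonded to N3, and N3 bears O6, with a formal positive charge on N3 and a formal negative charge on O6. The left-hand side of each reaction also holds a thiocarbonyl partner with the double bond C4-S8. The right-hand side of each reaction is a single neutral molecule with a five-membered ring, running C5, N3, O6, C4, S8 and back to C5. Two bonds form, C5-S8 and O6-C4, and neither is present on the left-hand side. C5-N3 drops to a double bond and S8-C4 drops to a single bond, and the formal charges on N3 and O6 are gone. The one group that is changed sits directly on C4, an atom whose bonds change, on both sides of the reaction. In the oxazol-2-yl member, C4 bears the oxazol-2-yl group and one hydrogen, with the oxazole ring attached through its carbon between ring oxygen and ring nitrogen. In the hydrogen member, C4 bears two hydrogens. On the right-hand side, C4 is the ring atom between O6 and S8.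

Lower means further towards the negative; at 1.0 kcal/mol or less apart, two reaction energies are too close to call; both reaction energies are defined alike: the difference between the separate, relaxed molecules of the two sides, with the left-hand side subtracted; the structures of reactants and products were optimised once, in the gas phase, and both media use them; neither the kind of energy nor the level changes: each number is an electronic reaction energy at B3LYP-D3(BJ)/def2-SVP.

The oxazol-2-yl member has a reaction energy of -35.6 kcal/mol in the gas phase, the hydrogen member one of -43.1 kcal/mol; the difference comes to 7.5 kcal/mol, and the lower value belongs to the hydrogen member.

Taken in a conductor-like polarizable continuum model of toluene, the reaction energy is -34.4 kcal/mol in the oxazol-2-yl member's case and -42.3 kcal/mol in the hydrogen member's; the hydrogen member's reaction energy is the lower of the two, by 7.9 kcal/mol.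

The difference, the hydrogen member's reaction energy less the oxazol-2-yl member's, is itself a reaction energy: that of a formal exchange, the hydrogen member's reaction run forwards and the oxazol-2-yl member's run backwards.

The step from the gas phase to the conductor-like model of toluene changes the reaction energy of the oxazol-2-yl member by +1.2 kcal/mol and that of the hydrogen member by +0.8 kcal/mol: the difference goes from -7.5 kcal/mol to -7.9 kcal/mol, a change of 0.4 kcal/mol.

From 59 reactions of this class 83 pairs were formed and counted: signs aside, the median is 1.0 kcal/mol for a reaction energy's shift and 0.1 kcal/mol for a difference's change, and 0.5 kcal/mol bounds the change in eight pairs out of ten; of 55 pairs with a lower member in the gas phase, that member is still the lower in the conductor-like model of toluene in 53, the other one in none, and the call is too close in 2; this pair was itself counted.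

On a further pair from this class, the difference in the gas phase is kept as the estimate in the conductor-like model of toluene, with 0.5 kcal/mol either way covering eight cases out of ten; the lower member stays the lower in 53 of 55 pairs that can be ranked; the 0.1 kcal/mol of a difference compares with 1.0 kcal/mol for a reaction energy on its own: at least double; the counts compare one setting with the other and give no verdict on the continuum model.

This pair's own difference changes by 0.4 kcal/mol between the two settings, within the rule's 0.5 kcal/mol; the ranking is the same both times: the hydrogen member lies lower in the gas phase and in the conductor-like model of toluene.

How often such an estimate holds was counted on some computed cases of the class; for further cases it may hold less often.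

With the geometries unchanged, a better level, ωB97M-V/def2-TZVP, gives gas-phase reaction energies of -45.0 kcal/mol for the oxazol-2-yl member and -50.2 kcal/mol for the hydrogen member.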